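Notes to self. Bonds to make and break in `CO[C:4](=[O:7])[N-:2][N+:8]#[C:9]c1ccc(C#N)cc1>>CO[c:4]1[o:7][c:9](-c2ccc(C#N)cc2)[n:8][n:2]1`: C9-O7 has to be made, and nothing has to be broken outright. The other changes are changes of order. C4-O7 starts as the carbonyl double bond and drops to a single bond. N2-C4 starts as a single bond and rises to a double bond, reading the product ring with localised double bonds. C9-N8 is a triple bond in the reactant, with the positive formal charge on N8 and the negative one on N2; in that same reading of the product it is a double bond. C9 carries the aryl ring with its cyano group on both sides, and C4 carries the methoxy group on both sides. Joining C9 to O7 closes a five-membered ring, with C4, O7, C9, N8 and N2 as its atoms. Both formal charges are gone in the product.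

As drawn, from left to right, this step is a ring closure of an N-acyl nitrile imine to a 1,3,4-oxadiazole. The ring closes through the carbonyl oxygen of the alkoxycarbonyl group on nitrogen, not through that group's alkoxy oxygen.

The saddle point and the minima on both sides were optimised at B3LYP-D3(BJ)/def2-SVP in gas phase; each other level below is a single point on those geometries. Open for me: how high is the barrier on the way to that ring, how far does the number differ from one level to the next, and what does the reaction energy come to across the same levels? For the bookkeeping, energies are given in electronic energy at B3LYP-D3(BJ)/def2-SVP in the gas phase, unless something else is named, and a barrier is counted from the reactant at its lowest located minimum.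

Barriers, then. The geometry's own level gives an 11.1 kcal/mol barrier at B3LYP-D3(BJ)/def2-SVP in the gas phase, in electronic energy, above the reactant at its lowest located minimum. Swapping the basis set alone gives an 11.2 kcal/mol barrier at B3LYP-D3(BJ)/def2-TZVP//B3LYP-D3(BJ)/def2-SVP in the gas phase, in electronic energy, above the reactant at its lowest located minimum. Holding that basis set and changing to a different functional gives an 11.2 kcal/mol barrier at PBE0-D3(BJ)/def2-TZVP//B3LYP-D3(BJ)/def2-SVP in the gas phase, in electronic energy, above the reactant at its lowest located minimum. Two levels remain, each with its own functional and basis set, and the first of them gives an 11.3 kcal/mol barrier at ωB97X-D/6-311+G(d,p)//B3LYP-D3(BJ)/def2-SVP in the gas phase, in electronic energy, above the reactant at its lowest located minimum. The last single point gives an 11.7 kcal/mol barrier at M06-2X/6-31G(d)//B3LYP-D3(BJ)/def2-SVP in the gas phase, in electronic energy, above the reactant at its lowest located minimum.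

Now the other end of the path, with the levels in the same order. The geometry's own level gives a -23.0 kcal/mol reaction energy at B3LYP-D3(BJ)/def2-SVP in the gas phase, in electronic energy, between the reactant and the product, each at its lowest located minimum. The basis set swap gives a -21.8 kcal/mol reaction energy at B3LYP-D3(BJ)/def2-TZVP//B3LYP-D3(BJ)/def2-SVP in the gas phase, in electronic energy, between the reactant and the product, each at its lowest located minimum. The change of functional at that basis set gives a -27.7 kcal/mol reaction energy at PBE0-D3(BJ)/def2-TZVP//B3LYP-D3(BJ)/def2-SVP in the gas phase, in electronic energy, between the reactant and the product, each at its lowest located minimum. The next single point gives a -28.1 kcal/mol reaction energy at ωB97X-D/6-311+G(d,p)//B3LYP-D3(BJ)/def2-SVP in the gas phase, in electronic energy, between the reactant and the product, each at its lowest located minimum. The last one gives a -32.4 kcal/mol reaction energy at M06-2X/6-31G(d)//B3LYP-D3(BJ)/def2-SVP in the gas phase, in electronic energy, between the reactant and the product, each at its lowest located minimum.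

Back to the barrier, this time as shifts against the geometry's own level, in that same order. For the basis set swap, from B3LYP-D3(BJ)/def2-SVP to B3LYP-D3(BJ)/def2-TZVP//B3LYP-D3(BJ)/def2-SVP the barrier, counted from the reactant at its lowest located minimum, moves by 0.1 kcal/mol, which counts as about the same; both barriers are in electronic energy in the gas phase. For the change of functional, from B3LYP-D3(BJ)/def2-SVP to PBE0-D3(BJ)/def2-TZVP//B3LYP-D3(BJ)/def2-SVP the barrier, counted from the reactant at its lowest located minimum, moves by 0.1 kcal/mol, which counts as about the same; both barriers are in electronic energy in the gas phase. For the third single point, from B3LYP-D3(BJ)/def2-SVP to ωB97X-D/6-311+G(d,p)//B3LYP-D3(BJ)/def2-SVP the barrier, counted from the reactant at its lowest located minimum, moves by 0.2 kcal/mol, which counts as about the same; both barriers are in electronic energy in the gas phase. And for the last one, from B3LYP-D3(BJ)/def2-SVP to M06-2X/6-31G(d)//B3LYP-D3(BJ)/def2-SVP the barrier, counted from the reactant at its lowest located minimum, moves by 0.6 kcal/mol, which counts as about the same; both barriers are in electronic energy in the gas phase.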